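At the reactant end of the path, before any bond has started to change, the molecule is `COC(=O)c1cc[c:1]([O:7]/[C:2](C(F)(F)F)=[N:6]/C)cc1`, and the other end of the path is `COC(=O)c1cc[c:1]([N:6](C)[C:2](C(F)(F)F)=[O:7])cc1`. The step drawn here, read from left to right, is a Chapman rearrangement.

Both structures contain the same atoms, neither carries a formal charge, and what separates them is the way in which C1, O7, C2 and N6 are joined. In the reactant, an imidate, C1 is a carbon of a benzene ring. It stands opposite the ring carbon that bears the methyl ester group, and it has no hydrogen: its bond outside the ring goes to O7. The two ring carbons on either side of C1 each bear a hydrogen. O7 links the ring to C2 and carries no group of its own. C2 has a single bond to O7, a double bond to N6 and a bond to the carbon of the trifluoromethyl group, and it bears no hydrogen either. N6 bears a methyl group and has no bond to the ring.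

Reading across to the product, four bonds change. C1-N6 forms. C1-O7 breaks. O7-C2 rises to a double bond. C2-N6 drops to a single bond.

The ring and its ester group stand unchanged in the drawn product, as do the trifluoromethyl group on C2 and the methyl group on N6. C1 has exchanged O7 for N6 as its neighbour outside the ring, and C2 remains attached to both of those atoms. In the product, N6 carries three carbons: C1, C2 and the methyl carbon. O7 has C2 as its sole neighbour, and C2 is now the carbonyl carbon of an amide, with the trifluoromethyl group as its carbon substituent. The drawn change is confined to the four labelled atoms and the bonds among them.

Counted from the minimum at the reactant end of the path, the energies are electronic, at B3LYP-D3(BJ)/def2-SVP in the gas phase; how far a bond has come is measured by the share made of its change in Wiberg bond order from end to end of the path. 41.7 kcal/mol up to the saddle point, -18.8 kcal/mol from end to end of the path. The saddle point has C1-N6 at 1.86 Å (bond order 0.49) and C1-O7 at 1.74 Å (bond order 0.54). At the saddle point the two forming and breaking bonds have come 47% of their way on the mean; its class, 111 steps computed alike, has a median of 46%, with eight of ten from 45% to 47%: this step lies at the upper edge of that span, within a point of its end. Cut in two at their median reaction energy, -18.7 kcal/mol, these steps stand so: the more downhill half has its saddle points at a median of 46%, the other half at 46%: within a point of each other: in this class the two halves do not part; this step is of the more downhill half. Three classes, computed alike and ordered by their median reaction energies, each with that median and, behind it, the median of how far the bonds have come at its saddle points: an uncatalysed four-centre hydrosilylation of a carbonyl group, 32 steps: -36.1 kcal/mol, 42%; this step's class, 111 steps: -18.7 kcal/mol, 46%; a cheletropic loss of carbon monoxide from a cyclic ketone to a diene, 382 steps: +28.9 kcal/mol, 58%. Within one point of the median of this step's class: there lie eight of ten or more of its steps, and so much a next step of the class has to allow for.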